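`[H]/N=[C:7]1\CO[CH:8]=[CH:3][NH:9]1`

Two bonds concern you here: C7-C8 has to be made and N9-C7 has to be broken, in this reaction: `[H]/N=[C:7]1\CO[CH:8]=[CH:3][NH:9]1>>[H]/N=[C:7]1\CO[CH:8]1/[CH:3]=[N:9]/[H]`. A carbon-carbon bond forms, a carbon-nitrogen bond breaks, a carbon-nitrogen single bond becomes a double bond and a carbon-carbon double bond becomes a single bond: this step and the other members of its class, steps that start from one molecule, taken from two public data sets and computed anew, share this pattern of bonds. In the steps of one class the same bonds change and the same ones share an atom; the members have at most 10 non-hydrogen atoms. What are you looking at on the left? A six-membered ring of C7, N9, C3, C8, the ring oxygen and one methylene carbon. C7 carries an imine nitrogen outside the ring, with its hydrogen, and is bonded to the methylene carbon and to N9. N9 bears one hydrogen. C3 and C8 share the ring's double bond and each bear one hydrogen, and C8 is also bonded to the ring oxygen. Now the changes. C7-C8 forms, between two atoms that stand opposite each other in the ring. N9-C7 breaks. N9-C3 rises to a double bond, and C8-C3 drops to a single bond. Which atoms make up the ring at the saddle point? The reacting atoms C7, C8, C3 and N9, a ring of four atoms. And what is new in the product? A four-membered ring of C7, C8, the oxygen and the methylene carbon, and on C8 a side chain, the imine of C3 and N9, with one hydrogen on N9. Measured from the minimum at the reactant end of the path, the two barriers share one level, B3LYP-D3(BJ)/def2-SVP in the gas phase, which also gave geometries and harmonic frequencies; in this class one molecule passes through the saddle point. To the electronic barrier is added the change in zero-point energy, the energy that a molecule's vibrations keep even at absolute zero. In electronic energy the barrier is 93.1 kcal/mol, with zero-point energy 89.1 kcal/mol: this step's correction comes to -4.0 kcal/mol. 194 of this class's steps give a median correction of -2.3 kcal/mol; their middle four fifths span -3.1 kcal/mol to -1.6 kcal/mol; the step told here lies under that range. On a further step of the class take 2.3 kcal/mol off the electronic barrier and keep a margin of 0.8 kcal/mol: that held in at least four of five counted steps. On this step the rule predicts 90.8 kcal/mol, the calculation finds 89.1 kcal/mol, 1.7 kcal/mol away, outside the margin.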